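What do the drawn structures alone tell us? In `CC(=O)[C:1]#[N+:9][O-:2]` the carbon C1 carries an acetyl group and is bonded to N9, which bears O2. In `C[C:6](C)=[CH:5]C=O` the carbon C6 carries two methyl groups and C5 carries the aldehyde group. In the product `CC(=O)[C:1]1=[N:9][O:2][C@H:5](C=O)[C:6]1(C)C` C1-C6 forms and O2-C5 forms, so a ring of five atoms closes. C1-N9 drops to a double bond and C6-C5 drops to a single bond.

What would one expect of the energies? The forecaster reasoned that the two methyl groups on C6 would hamper the approach of C1. It therefore expected a barrier above that of a simple alkene with the same kind of partner. The forecaster argued that two new sigma bonds replacing two pi bonds should release much energy. It thought that the lost conjugation of the acetyl group and of the enal would trim that release somewhat, but it was mistaken about the acetyl group, which stays conjugated with the C1-N9 double bond in the product.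

Before any number can be weighed, its convention has to be known: energies are given in electronic energy at ωB97M-V/def2-TZVP//B3LYP-D3(BJ)/def2-SVP in the gas phase, unless something else is named, and a barrier is counted from the separated molecules. How high is the saddle point on that scale? The calculation finds a barrier in electronic energy above the separated molecules at ωB97M-V/def2-TZVP//B3LYP-D3(BJ)/def2-SVP in the gas phase that comes to 12.5 kcal/mol. The blind forecast of 14.0 kcal/mol for the barrier in electronic energy above the separated molecules at ωB97M-V/def2-TZVP//B3LYP-D3(BJ)/def2-SVP in the gas phase was 1.5 kcal/mol too high, which counts as a hit. As for the product side, the blind forecast of -40.0 kcal/mol for the reaction energy in electronic energy between the separate, relaxed molecules of the two sides at ωB97M-V/def2-TZVP//B3LYP-D3(BJ)/def2-SVP in the gas phase was 8.9 kcal/mol too high.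

Is that number the only one that may be called the barrier? Zero-point energy is the vibrational energy that a molecule keeps even in its lowest state. With it included, the saddle point has a barrier in electronic energy with zero-point energy above the separated molecules at ωB97M-V/def2-TZVP//B3LYP-D3(BJ)/def2-SVP in the gas phase that comes to 13.7 kcal/mol. Next in line stands a barrier in enthalpy above the separated molecules at ωB97M-V/def2-TZVP//B3LYP-D3(BJ)/def2-SVP in the gas phase that comes to 13.0 kcal/mol. The step to free energy leads to a barrier in free energy (harmonic, 1 atm) above the separated molecules at ωB97M-V/def2-TZVP//B3LYP-D3(BJ)/def2-SVP in the gas phase that comes to 27.6 kcal/mol. Which standard state is meant also has to be asked, and the other choice brings a barrier in free energy (harmonic, 1 M) above the separated molecules at ωB97M-V/def2-TZVP//B3LYP-D3(BJ)/def2-SVP in the gas phase that comes to 25.7 kcal/mol. With the low modes treated differently, the result is a barrier in free energy (low modes after Grimme, 1 M) above the separated molecules at ωB97M-V/def2-TZVP//B3LYP-D3(BJ)/def2-SVP in the gas phase that comes to 26.0 kcal/mol.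

What does the choice of method do on the same geometries? On the geometries optimised at B3LYP-D3(BJ)/def2-SVP, the saddle point's and those of the minima on both sides, the barrier in electronic energy above the separated molecules in the gas phase comes to 6.9 kcal/mol at B3LYP-D3(BJ)/def2-SVP, 14.3 kcal/mol at B3LYP/6-31G(d), 12.4 kcal/mol at M06-2X/6-311+G(d,p), 7.5 kcal/mol at PBE0-D3(BJ)/def2-SVP and 12.5 kcal/mol at ωB97M-V/def2-TZVP. And a surrounding medium? In the computed values, going from the gas phase to the SMD (solvation model based on density) continuum model of toluene at B3LYP-D3(BJ)/def2-SVP, in electronic energy, raises the barrier, counted from the separated molecules, by 2.1 kcal/mol. For the other solvent, going from the gas phase to the SMD (solvation model based on density) continuum model of acetonitrile at B3LYP-D3(BJ)/def2-SVP, in electronic energy, raises the barrier, counted from the separated molecules, by 2.2 kcal/mol.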